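Notes to self, azide plus enal cycloaddition. Start at the reactant end, with nothing changed yet: the silyl azide `C[Si](C)(C)[N:7]=[N+:9]=[N-:2]` and the enal `O=C[CH:8]=[CH2:1]` are two separate molecules. In the azide, N7 carries the trimethylsilyl group, N9 is the middle nitrogen with the formal positive charge, and N2 is the terminal nitrogen with the formal negative charge. In the enal, C1 is the methylene end and C8 is the carbon that bears the aldehyde group.

The product is `C[Si](C)(C)[N:7]1[N:9]=[N:2][C@H:8](C=O)[CH2:1]1`, a ring of five atoms as drawn, running N7, N9, N2, C8, C1. Reading the two sides against each other: N7-C1 forms and N2-C8 forms. The silylated nitrogen goes to the methylene carbon and the terminal nitrogen goes to the carbon next to the aldehyde. C1-C8 drops to a single bond, and N7-N9 drops to a single bond. At the saddle point the reacting atoms form a ring of five atoms, and the aldehyde's carbonyl group is s-cis to the reacting C1-C8 double bond.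

Questions to carry along the path. Where do the two new bonds stand at a point near the start of the stretch, and what is the energy there? Where does the transition state lie? How high is the barrier? Do the bonds change in one go or in separate phases? Where do the atoms stand near the product end?

Conventions, so I do not mix things up afterwards: the level is B3LYP-D3(BJ)/def2-SVP in the gas phase and the energies are given in electronic energy, unless something else is named; a barrier is counted from the complex of the two partners. Also, bond orders are Wiberg bond orders in the IAO basis.

What to look at near the start is the pair of nitrogen-carbon distances across the gap between the two molecules, plus the energy that goes with them. The calculation finds that at 24% of the stretch of the path in which the bonds change the electronic energy at B3LYP-D3(BJ)/def2-SVP in the gas phase is 14.1 kcal/mol above the complex of the two partners, with N7-C1 at 2.22 Å (bond order 0.19), N2-C8 at 2.50 Å (0.10).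

Next thing to locate is the top of the profile. On that, the transition state lies at 46% of the stretch of the path in which the bonds change. As for its character, judged by how far the bond changes have come, the transition state is central.

Now the height. The path's own top corresponds to a 19.5 kcal/mol barrier in electronic energy above the complex of the two partners at B3LYP-D3(BJ)/def2-SVP in the gas phase. A single-point energy on the same geometries yields a 22.2 kcal/mol barrier in electronic energy above the complex of the two partners at ωB97M-V/def2-TZVP//B3LYP-D3(BJ)/def2-SVP in the gas phase.

How are the bond changes spread over the path? Computed result: along the path the bonds change in one stage. For each new bond there is a marker of its own. N7-C1 reaches half of its change at 47% of the stretch of the path in which the bonds change. N2-C8 reaches half of its change at 62% of that stretch.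

Last stop is the product end, where the thing to check is again the two ring-closing distances and their bond orders, with the energy alongside. Here at 97% of the stretch of the path in which the bonds change the electronic energy at B3LYP-D3(BJ)/def2-SVP in the gas phase is 5.0 kcal/mol below the complex of the two partners, with N7-C1 at 1.50 Å (bond order 0.95), N2-C8 at 1.66 Å (0.86).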